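Look first at what sits on the reacting atoms. In `CC/[CH:8]=[N+:1](/C)[O-:6]`, C8 bears an ethyl group and one hydrogen and is double-bonded to N1. N1 bears a methyl group and the formal positive charge, and O6 hangs on N1 with the formal negative charge. In `c1cncc([C:5]#[CH:9])c1`, the triple bond runs between C5 and C9: C5 carries the pyridine ring and C9 carries one hydrogen. You have two ends on one molecule, C8 and O6, and two ends on the other, C5 and C9. How many ways can they pair up? Two.

One way is `CC/[CH:8]=[N+:1](/C)[O-:6].c1cncc([C:5]#[CH:9])c1>>CC[C@@H:8]1[N:1](C)[O:6][C:5](c2cccnc2)=[CH:9]1`. Here C8-C9 forms and O6-C5 forms, which gives `CC[C@H]1C=C(c2cccnc2)ON1C`, and this is the substituted carbon at oxygen path. The other way is `CC/[CH:8]=[N+:1](/C)[O-:6].c1cncc([C:5]#[CH:9])c1>>CC[C@@H:8]1[N:1](C)[O:6][CH:9]=[C:5]1c1cccnc1`. Here C8-C5 forms and O6-C9 forms, which gives `CC[C@H:8]1[C:5](c2cccnc2)=[CH:9][O:6][N:1]1C`, and this is the substituted carbon at carbon path. Two bonds form on each path. In both products, C8, N1, O6 and the two alkyne carbons make up a ring of five atoms, C8-N1 drops to a single bond, and C5-C9 drops from a triple to a double bond. Where does the pyridine ring end up? Next to O6 on the first path, next to C8 on the second.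

Which pairing would you pick from the drawings alone, as the forecaster did? The forecaster reasoned that the first molecule would react through its richest orbital, but mistakenly took that orbital, which in a nitrone like this one is largest on the oxygen, to be concentrated on C8. It thought that the accepting orbital of the second molecule would be weighted toward C9, because the aryl ring should push the large coefficient away from C5. The forecaster argued that the best match would then be C8 with C9 and O6 with C5. It reasoned that bonding C8 to C5 would also force the ethyl group and the pyridine ring onto adjacent ring positions. The forecaster expected that the substituted carbon at oxygen path would have the lower barrier, and that the gap would be a clear but moderate one.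

Unless the sentence names something else, read every energy as electronic energy at ωB97M-V/def2-TZVP on geometries from B3LYP-D3(BJ)/def2-SVP in the gas phase and every barrier as measured from the separated molecules. The blind forecast that the substituted carbon at oxygen path would have the lower barrier holds: the barrier in electronic energy above the separated molecules at ωB97M-V/def2-TZVP//B3LYP-D3(BJ)/def2-SVP in the gas phase on the substituted carbon at carbon path, 13.8 kcal/mol, is higher than that on the substituted carbon at oxygen path, 12.6 kcal/mol. As to the size of the gap, the blind forecast of 2.5 kcal/mol for the gap by which the substituted carbon at oxygen path would lie below the other, both barriers taken in electronic energy above the separated molecules at ωB97M-V/def2-TZVP//B3LYP-D3(BJ)/def2-SVP in the gas phase, came out 1.3 kcal/mol too large, which counts as a hit.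

Now walk along each path to its saddle point. One convention comes first: the bond orders are of Wiberg's kind, in the IAO basis and the charges are IAO charges, at B3LYP-D3(BJ)/def2-SVP. On both paths the reacting atoms form a ring of five atoms at the transition state. How far have the new bonds come there? C8-C9 has covered 35% of the way to its product bond order at the transition state of the substituted carbon at oxygen path, and O6-C5 has covered 25% of the way to its product bond order. Across the fork, C8-C5 has covered 29% of the way to its product bond order at the transition state of the substituted carbon at carbon path, and O6-C9 has covered 34% of the way to its product bond order. As for where the saddle points sit along the way, the transition state is early in both paths.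

Put the two barriers side by side: the barrier in electronic energy above the separated molecules at ωB97M-V/def2-TZVP//B3LYP-D3(BJ)/def2-SVP in the gas phase of the substituted carbon at carbon path lies 1.2 kcal/mol above that of the substituted carbon at oxygen path. The substituted carbon at oxygen path is favoured over the substituted carbon at carbon path, of the paths computed. Beside those stands a second pair of barriers: the barrier in electronic energy above the separated molecules at B3LYP-D3(BJ)/def2-SVP in the gas phase on the substituted carbon at oxygen path, 7.6 kcal/mol, is lower than that on the substituted carbon at carbon path, 9.0 kcal/mol. And the products? The reaction energy in electronic energy between the separate, relaxed molecules of the two sides at ωB97M-V/def2-TZVP//B3LYP-D3(BJ)/def2-SVP in the gas phase on the substituted carbon at carbon path, -49.4 kcal/mol, is higher than that on the substituted carbon at oxygen path, -51.0 kcal/mol.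

Now the charges at the two transition states. Begin with C8: the charge on C8 at the transition state of the substituted carbon at oxygen path, -0.02 e, and that at the transition state of the substituted carbon at carbon path, -0.02 e, are about the same. Next, the two alkyne carbons carry -0.26 e on C9 at the transition state of the substituted carbon at oxygen path and 0.00 e on C5. Across the fork they carry -0.12 e on C5 at the transition state of the substituted carbon at carbon path and -0.13 e on C9. That leaves O6, where the charge on O6 at the transition state of the substituted carbon at oxygen path, -0.46 e, is more negative than that at the transition state of the substituted carbon at carbon path, -0.41 e. Does the charge on O6 at the transition state go along with the barrier?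

In this pair the lower barrier in electronic energy above the separated molecules at ωB97M-V/def2-TZVP//B3LYP-D3(BJ)/def2-SVP in the gas phase goes with the more negative charge on O6 at the transition state.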